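A: Two bonds have to break in `O=[C:4]1[CH2:2][C@@:1](c2cc(F)cc(F)c2)(C(F)(F)F)[O:8]1>>O=[C:4]=[O:8].Fc1cc(F)cc([C:1](C(F)(F)F)=[CH2:2])c1`: C2-C4 and C1-O8.

B: And what is made?

A: Read off the drawing, C2-C1 rises to a double bond and O8-C4 rises to a double bond. The reactant is a four-membered ring of C1, C2, C4 and O8. C1 carries the trifluoromethyl group and a difluorophenyl group, and C4 carries the carbonyl oxygen. On the right stand carbon dioxide and an alkene.

B: Name the step.

A: The step drawn here, read from left to right, is a loss of carbon dioxide from a beta-lactone ([2+2] cycloreversion to an alkene).

B: Where was the geometry found?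

A: The saddle point and the minima on both sides were optimised at B3LYP-D3(BJ)/def2-SVP, in the gas phase. Every other level in this account is a single point on those geometries.

B: Then three questions are open. How high is the barrier at that level of the geometry? What do the other levels give for it? And what becomes of the reaction energy at each?

A: First the convention: unless something else is named, an energy here is an electronic energy at B3LYP-D3(BJ)/def2-SVP in the gas phase, and a barrier is counted from the reactant at its lowest located minimum. The calculation gives a barrier in electronic energy above the reactant at its lowest located minimum at B3LYP-D3(BJ)/def2-SVP in the gas phase that comes to 39.3 kcal/mol.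

B: And for the two sides of the reaction?

A: There the optimised structures give a reaction energy in electronic energy between the separate, relaxed molecules of the two sides at B3LYP-D3(BJ)/def2-SVP in the gas phase that comes to -10.6 kcal/mol.

B: Take the levels in order, one functional at a time. What does PBE0-D3(BJ)/def2-SVP give for the barrier?

A: That single point has a barrier in electronic energy above the reactant at its lowest located minimum at PBE0-D3(BJ)/def2-SVP//B3LYP-D3(BJ)/def2-SVP in the gas phase that comes to 45.1 kcal/mol. Its counterpart for the two sides is a reaction energy in electronic energy between the separate, relaxed molecules of the two sides at PBE0-D3(BJ)/def2-SVP//B3LYP-D3(BJ)/def2-SVP in the gas phase that comes to -3.5 kcal/mol. In electronic energy in the gas phase, the change from B3LYP-D3(BJ)/def2-SVP to PBE0-D3(BJ)/def2-SVP//B3LYP-D3(BJ)/def2-SVP raises the barrier, counted from the reactant at its lowest located minimum, by 5.8 kcal/mol.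

B: Now keep that functional and take the other basis set. What stands at PBE0-D3(BJ)/def2-TZVP?

A: On the same saddle point, the calculation arrives at a barrier in electronic energy above the reactant at its lowest located minimum at PBE0-D3(BJ)/def2-TZVP//B3LYP-D3(BJ)/def2-SVP in the gas phase that comes to 42.5 kcal/mol. Between the two sides it finds a reaction energy in electronic energy between the separate, relaxed molecules of the two sides at PBE0-D3(BJ)/def2-TZVP//B3LYP-D3(BJ)/def2-SVP in the gas phase that comes to -8.3 kcal/mol. In electronic energy in the gas phase, the change from B3LYP-D3(BJ)/def2-SVP to PBE0-D3(BJ)/def2-TZVP//B3LYP-D3(BJ)/def2-SVP raises the barrier, counted from the reactant at its lowest located minimum, by 3.1 kcal/mol.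

B: That leaves ωB97X-D/6-311+G(d,p), a level with another functional and another basis set. What does it give?

A: This single point yields a barrier in electronic energy above the reactant at its lowest located minimum at ωB97X-D/6-311+G(d,p)//B3LYP-D3(BJ)/def2-SVP in the gas phase that comes to 46.0 kcal/mol. For the two sides it yields a reaction energy in electronic energy between the separate, relaxed molecules of the two sides at ωB97X-D/6-311+G(d,p)//B3LYP-D3(BJ)/def2-SVP in the gas phase that comes to -11.2 kcal/mol. In electronic energy in the gas phase, the change from B3LYP-D3(BJ)/def2-SVP to ωB97X-D/6-311+G(d,p)//B3LYP-D3(BJ)/def2-SVP raises the barrier, counted from the reactant at its lowest located minimum, by 6.7 kcal/mol.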